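`C/[C:6](N)=[N:9]\[CH:8](C)[NH2:5]`

C6-N5 is the bond to be made and C8-N5 the bond to be broken in `C/[C:6](N)=[N:9]\[CH:8](C)[NH2:5]>>C[C:6](N)(/[N:9]=[CH:8]/C)[NH2:5]`. This step is classed by the bonds that change in it: a carbon-nitrogen bond forms, a carbon-nitrogen bond breaks, a carbon-nitrogen single bond becomes a double bond and a carbon-nitrogen double bond becomes a single bond; the other members are steps that start from one molecule, taken from a public data set and computed anew, that share this pattern. Membership goes by the changing bonds and by which of them share an atom, not by what else the molecule bears; the largest member has 10 non-hydrogen atoms. The reactant is a neutral amidine with seven non-hydrogen atoms and no ring as drawn. C6 carries a methyl group and an unlabelled amino group, and a double bond joins it to N9. N9 bears no hydrogen, and a single bond links it to C8. C8 carries a methyl group, one hydrogen and the amino group N5. As drawn, C6 has three neighbours and C8 has four, and N5 stands apart from C6 by the two atoms C8 and N9. The step carries N5 from C8 to C6 within the one molecule: C6-N5 forms, C8-N5 breaks, C6-N9 drops to a single bond and C8-N9 rises to a double bond. At the saddle point the reacting atoms N5, C6, N9 and C8 form a ring of four atoms. The product is an imine whose carbon is C8, now with three neighbours, while C6 now bears two amino groups. Counted from the minimum at the reactant end of the path: electronic energies, gas phase, geometries from B3LYP-D3(BJ)/def2-SVP throughout. The barrier of this step: 63.5 kcal/mol at B3LYP/def2-SVP; 62.9 kcal/mol at B3LYP-D3(BJ)/def2-SVP; the move, -0.6 kcal/mol. Over 116 steps of the class, computed alike, that change has a median of -0.7 kcal/mol; its middle eight tenths run from -2.3 kcal/mol to 0.0 kcal/mol: this step lies inside that span. The class's median move, -0.7 kcal/mol, is smaller than the allowance, so it is the allowance that counts; for a next step computed alike expect the barrier at B3LYP-D3(BJ)/def2-SVP within 1.6 kcal/mol of its barrier at B3LYP/def2-SVP plus the class's median: in the class itself that held for eight of ten or more of the steps. This step's own barriers, 63.5 kcal/mol at B3LYP/def2-SVP and 62.9 kcal/mol at B3LYP-D3(BJ)/def2-SVP, differ by 0.6 kcal/mol; the sum with the median, 62.8 kcal/mol, is 0.1 kcal/mol off, within the allowance. This step is one of the 116 steps counted.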